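Structures. I start there. The step as drawn is `FC(F)(F)C1(C(F)(F)F)C[C:3](=[O+:8][O-:5])C1>>FC(F)(F)C1(C(F)(F)F)C[C:3]2(C1)[O:5][O:8]2`. The left side has a four-membered carbon ring. C3 is a member of that ring, and it carries the reacting unit: a double bond to O8, and O8 in turn bonded to O5. O8 has the formal plus charge, O5 the formal minus charge. Two methylene groups flank C3. The ring carbon across from C3 bears two trifluoromethyl groups. Neither of those groups stands on a reacting atom.

Now the right side. The four-membered ring is still there. A new ring of three atoms, one carbon and two oxygens, shares its carbon with it. The formal charges are gone. So C3-O5 forms, and C3-O8 drops to a single bond. The two oxygens stay joined as drawn. I have the step.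

The step drawn here, read from left to right, is a closure of a carbonyl oxide to a dioxirane.

What is open? How high is the saddle point of this closure? What is the energy of the step from end to end? And how far do these numbers differ from one level to the next?

I need the geometries settled before any number. The saddle point and the minima on both sides were optimised at B3LYP-D3(BJ)/def2-SVP, in gas phase. Every other level here is a single point on those geometries. Unless something else is named, barriers are counted from the reactant at its lowest located minimum and given in electronic energy, in the gas phase, at B3LYP-D3(BJ)/def2-SVP.

I begin at the geometry's own level. The calculation gives a barrier that comes to 19.6 kcal/mol above the reactant at its lowest located minimum, in electronic energy at B3LYP-D3(BJ)/def2-SVP in the gas phase. For the step from end to end I note a -23.7 kcal/mol reaction energy between the reactant and the product, each at its lowest located minimum, in electronic energy at B3LYP-D3(BJ)/def2-SVP in the gas phase.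

The next level differs from the geometry's own in its basis set alone. What does it give? For the saddle point I now write down a barrier that comes to 18.5 kcal/mol above the reactant at its lowest located minimum, in electronic energy at B3LYP-D3(BJ)/6-31G(d)//B3LYP-D3(BJ)/def2-SVP in the gas phase. The step from end to end carries a -24.3 kcal/mol reaction energy between the reactant and the product, each at its lowest located minimum, in electronic energy at B3LYP-D3(BJ)/6-31G(d)//B3LYP-D3(BJ)/def2-SVP in the gas phase. Going from B3LYP-D3(BJ)/def2-SVP to B3LYP-D3(BJ)/6-31G(d)//B3LYP-D3(BJ)/def2-SVP, in electronic energy in the gas phase, lowers the barrier, counted from the reactant at its lowest located minimum, by 1.1 kcal/mol.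

Last comes a level that changes functional and basis set both. What does the saddle point come to there? I take down a barrier that comes to 16.9 kcal/mol above the reactant at its lowest located minimum, in electronic energy at ωB97M-V/def2-TZVP//B3LYP-D3(BJ)/def2-SVP in the gas phase. Beside it I place a -28.0 kcal/mol reaction energy between the reactant and the product, each at its lowest located minimum, in electronic energy at ωB97M-V/def2-TZVP//B3LYP-D3(BJ)/def2-SVP in the gas phase. Going from B3LYP-D3(BJ)/def2-SVP to ωB97M-V/def2-TZVP//B3LYP-D3(BJ)/def2-SVP, in electronic energy in the gas phase, lowers the barrier, counted from the reactant at its lowest located minimum, by 2.7 kcal/mol.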